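`C[c:2]1[n:8][n:11][cH:10][n:6][n:1]1.FC(F)(F)C(F)(F)[CH:4]=[CH2:3]>>C[C@@:2]12[N:8]=[N:11][C@@H:10]([N:6]=[N:1]1)[CH2:3][C@H:4]2C(F)(F)C(F)(F)F`

`C[c:2]1[n:8][n:11][cH:10][n:6][n:1]1.[CH2:4]=[CH2:3]>>C[C@@:2]12[N:8]=[N:11][C@@H:10]([N:6]=[N:1]1)[CH2:3][CH2:4]2`

The pair shown is made of two reactions of a single class: each time, from left to right as drawn, a Diels-Alder reaction of an azine with an alkene or allene.

Both reactions start from the same azine, a six-membered ring of four nitrogen atoms and two carbon atoms, read round as C2, N8, N11, C10, N6, N1, with a methyl group on C2 and a hydrogen on C10. Each member brings that ring an alkene whose double bond joins C3 and C4, and C3 is a methylene end in both. In the pentafluoroethyl member, the alkene carries a pentafluoroethyl group on C4. In the hydrogen member, the alkene is ethylene, with a hydrogen in that position on C4.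

On the right-hand side of each reaction stands one molecule: a cage with C2 and C10 as its bridgeheads, linked by three two-atom bridges, N8-N11, N1-N6 and C4-C3. Two bonds form, C2-C4 and C10-C3. C4-C3 drops to a single bond, so the alkene double bond is gone. N1-N6 and N8-N11 each rise to a double bond. C2-N1, C2-N8, N6-C10 and N11-C10 each drop to a single bond.

The one group changed between the members stands directly on C4, an atom whose bonds change. On the left-hand side that atom is a carbon of the alkene double bond; on the right-hand side it is the bridge carbon bonded to C2, the bridgehead with the methyl group.

For both members the reaction energy is taken between the separate, relaxed molecules of the two sides, right-hand side less left-hand side; reactants and products keep the structures optimised at B3LYP-D3(BJ)/def2-SVP, at whichever level their energy is computed; which member has the lower, that is the more negative, reaction energy is said only for differences above 1.0 kcal/mol; gas phase and electronic energy are common to the four reaction energies.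

At B3LYP-D3(BJ)/def2-SVP the pentafluoroethyl member shows a reaction energy of -21.6 kcal/mol, the hydrogen member one of -24.9 kcal/mol: the hydrogen member is lower in reaction energy by 3.3 kcal/mol.

The pentafluoroethyl member has a reaction energy of -13.7 kcal/mol at B3LYP-D3(BJ)/def2-TZVP, the hydrogen member one of -20.2 kcal/mol; the difference comes to 6.5 kcal/mol, and the lower value belongs to the hydrogen member.

The hydrogen member's reaction energy less the pentafluoroethyl member's equals the energy of an exchange on paper, in which the hydrogen member's reaction runs forwards and the pentafluoroethyl member's backwards.

As the level changes, the pentafluoroethyl member's reaction energy shifts by +7.9 kcal/mol, the hydrogen member's by +4.7 kcal/mol; that takes the difference from -3.3 kcal/mol to -6.5 kcal/mol: a change of 3.2 kcal/mol.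

From 277 reactions of this class 319 pairs were formed and counted: a reaction energy shifts by 5.9 kcal/mol in the median, a difference by 0.6 kcal/mol (sizes only); eight in ten differences change by 1.2 kcal/mol at most; a lower member is named at B3LYP-D3(BJ)/def2-SVP in 233 pairs; at B3LYP-D3(BJ)/def2-TZVP that member stays lower in 206, gives way in none, and the call is too close in 27; this pair was itself counted for the class.

For one more pair from the class, carry the difference at B3LYP-D3(BJ)/def2-SVP over unchanged; eight times out of ten the difference at B3LYP-D3(BJ)/def2-TZVP lies within 1.2 kcal/mol of that; the lower member stays the lower in 206 of 233 pairs that can be ranked; a difference changes by 0.6 kcal/mol in the median, a reaction energy on its own shifts by 5.9 kcal/mol: at least twice as much; the 1.2 kcal/mol reflects how the differences scatter, not how accurate either level is.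

The rule, applied to this pair, misses by 3.2 kcal/mol, outside the 1.2 kcal/mol allowed; the hydrogen member stays the lower member, at B3LYP-D3(BJ)/def2-SVP and at B3LYP-D3(BJ)/def2-TZVP.

How often such an estimate holds was counted on some computed cases of the class; for further cases it may hold less often.

B3LYP-D3(BJ)/def2-TZVP puts the reaction energies too high: on the same geometries ωB97M-V/def2-TZVP gives -23.0 kcal/mol for the pentafluoroethyl member and -27.8 kcal/mol for the hydrogen member.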